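Bonds to account for in `COC(=O)[C:6]1=[CH:3][C@H:5]2C[C@@H](C3CC3)[C@@H:2]1[O:9][C:7]2=O>>COC(=O)[C:6]1=[CH:2][C@H](C2CC2)C[CH:5]=[CH:3]1.O=[C:7]=[O:9]`: C5-C7 and C2-O9 break, and no bond forms between atoms that were separate. The starting molecule is a lactone holding a ring of six carbons with one double bond. C6 carries the methyl ester group and is double-bonded to C3, a CH joined to C5. C2 stands next to C6 and holds O9. Between C5 and C2 run a methylene carbon and then a CH bearing a cyclopropyl group, the direct neighbour of C2. The lactone link goes from C5 through C7, which carries the carbonyl oxygen, to O9 and on to C2. C7 and O9 leave as carbon dioxide, and O9-C7 rises to a double bond. The carbon ring stays behind as a cyclohexadiene carrying the ester group: C3-C6 drops to a single bond, and C5-C3 and C6-C2 each rise to a double bond. C2 and C5 are now alkene carbons, each with one hydrogen.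

For this reaction's class there is a card (the numbers of one class's reactions, counted together), made from 57 reactions that we computed ourselves; as drawn, each is a retro-Diels-Alder loss of carbon dioxide from the bicyclic adduct of a 2-pyrone and an alkene; these reactions all start from the adduct of 2-pyrone, methyl 2-pyrone-3-carboxylate or methyl 2-pyrone-5-carboxylate, and a monosubstituted alkene. Energies are electronic energies at ωB97M-V/def2-TZVP//B3LYP-D3(BJ)/def2-SVP in the gas phase; a barrier counts from the minimum at the reactant end of the path. From 35.9 kcal/mol to 39.8 kcal/mol run the middle eight tenths of the card's barriers; the median of all is 38.5 kcal/mol. As an estimate for a member left out, the median of the others has a mean absolute error of 1.1 kcal/mol; for 81% of the members it lies within two kcal/mol. The estimate for this reaction is 38.5 kcal/mol: the median of the members beside it. This reaction's calculated barrier is 38.4 kcal/mol. This reaction's barrier falls inside the span of eight of ten of the card's barriers. The estimate is 0.1 kcal/mol too high; this miss is smaller than the card's mean error, 1.1 kcal/mol. At the saddle point, C5-C7 measures 1.79 Å to 1.84 Å in eight of ten of the card's reactions, 1.83 Å by the card's estimate and 1.83 Å in the calculation; C2-O9 measures 2.12 Å to 2.19 Å in eight of ten of the card's reactions, 2.14 Å by the card's estimate and 2.15 Å in the calculation.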